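Which bonds have to be made and broken in `C[N+:3]([C-:9](F)[CH:1]=[CH2:7])=[CH2:4]>>C[N:3]1[C:9](F)=[CH:1][CH2:7][CH2:4]1`?

As drawn, from left to right, this step is a 1,5-electrocyclisation of a C-vinyl azomethine ylide.

C4-C7 is the one bond that forms, and it joins two methylene ends. No bond breaks. The other three changes are changes of order: N3-C4 drops to a single bond, C1-C7 drops to a single bond, and C9-C1 rises to a double bond.

How are these atoms linked in the reactant? Read along the chain, they run C4, N3, C9, C1, C7. The double bonds stand at the two ends of this chain, one between C4 and N3 and one between C1 and C7, and C9 lies at its centre. The two terminal carbons of an open chain of five atoms are therefore the pair that joins.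

What sits at each reacting atom as drawn? N3 bears a methyl group and the formal positive charge. C9 bears a fluorine atom and the formal negative charge. C1 bears one hydrogen, while C4 and C7 bear two hydrogens each. The methyl group and the fluorine atom are the only substituents beyond the reacting chain, and neither of them takes part in a bond change.

What is new in the product? It has a five-membered ring, closed through C4-C7, and it carries no formal charges. The ring double bond lies between C9 and C1, with the fluorine atom on C9 and the methyl group on N3, and C4 and C7 are now neighbouring methylene groups.

Electronic energies in the gas phase, barriers from the reactant at its lowest located minimum; both levels on geometries from B3LYP-D3(BJ)/def2-SVP. Between B3LYP-D3(BJ)/def2-SVP and B3LYP-D3(BJ)/def2-TZVP this step's barrier moves by +1.4 kcal/mol: from 10.3 kcal/mol to 11.7 kcal/mol. Its class, 49 steps computed alike, has a median of +0.5 kcal/mol for that change, with eight of ten from +0.3 kcal/mol to +1.0 kcal/mol: this step lies over the upper end of that span. Between B3LYP-D3(BJ)/def2-SVP and B3LYP-D3(BJ)/def2-TZVP the class's median move is small, +0.5 kcal/mol: on a next step of this class computed alike it is the allowance that counts: 0.5 kcal/mol around the barrier at B3LYP-D3(BJ)/def2-SVP with the median added, as in eight of ten or more of these steps. This step's own sum, 10.8 kcal/mol, misses its barrier at B3LYP-D3(BJ)/def2-TZVP by 0.9 kcal/mol: more than the allowance; taken as it is, the barrier at B3LYP-D3(BJ)/def2-SVP misses that at B3LYP-D3(BJ)/def2-TZVP by 1.4 kcal/mol; this step is one of the 49 steps counted.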